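Good morning, everyone; today we read one reaction straight from its drawing. Here it is: `CC(=O)[N-:9][N+:4](C)=[CH2:3].COC(=O)[CH:8]=[CH2:2]>>COC(=O)[C@@H:8]1[CH2:3][N:4](C)[N:9](C(C)=O)[CH2:2]1`. Which groups sit on or next to the reacting atoms? Start with `CC(=O)[N-:9][N+:4](C)=[CH2:3]`. N9 carries an acetyl group and a formal negative charge, and it is bonded to N4. N4 carries a methyl group and a formal positive charge, and it is double-bonded to C3, a methylene end. So you have a chain of three atoms, N9, N4 and C3, with a formal charge on each nitrogen. What about the other molecule? In `COC(=O)[CH:8]=[CH2:2]`, C8 carries the ester group and one hydrogen, and C2 is the unsubstituted methylene end of the double bond.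

Now follow the labels across the arrow. What does each end of the chain find? C3 ends up bonded to C8, so C3-C8 forms. N9 ends up bonded to C2, so N9-C2 forms. That makes two new bonds in the same step, one between two carbons and one between nitrogen and carbon. C3-N4 drops to a single bond, and C8-C2 drops to a single bond. Notice the orientation: C3 goes to the carbon with the ester group, and N9 goes to the methylene end.

What do you get? The product `COC(=O)[C@@H:8]1[CH2:3][N:4](C)[N:9](C(C)=O)[CH2:2]1` has a ring of five atoms, two of them nitrogens bonded to each other. Walk round it by the labels and you pass C8, C3, N4, N9 and C2, then return to C8. The acetyl group stays on N9, the methyl group stays on N4, and the ester group stays on C8. The transition state taken here is exo, with the ester carbonyl group s-cis to the reacting C8-C2 double bond.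

How high is the barrier to this step? Each number in a solvent rests on single points at the gas-phase geometries, in electronic energy at B3LYP-D3(BJ)/def2-SVP, and is set against the gas phase; the barrier is counted from the complex of the two partners; up to 0.5 kcal/mol counts as about the same. The calculation finds a barrier of 3.8 kcal/mol in the gas phase. For acetonitrile, the conductor-like model raises the barrier by 0.1 kcal/mol; SMD raises it by 0.2 kcal/mol: both count as about the same as in the gas phase. For toluene, the conductor-like model raises the barrier by 0.1 kcal/mol; SMD raises it by 0.1 kcal/mol: both count as about the same as in the gas phase. Acetonitrile and toluene leave the barrier about where the other does, 0.0 kcal/mol apart, both in the conductor-like model. The charges are IAO charges. The labelled atoms are N9, N4 and C3 of the three-atom chain and C8 and C2 of the double bond as drawn: at them C3-C8 and N9-C2 form, while C3-N4 and C8-C2 each drop to a single bond. The labelled atoms bear 0.16 e less charge, whatever its sign, at the transition state than at the reactant end of the path. Take 100 steps computed alike whose labelled atoms bear over 0.10 e less charge, signs aside, at the transition state: acetonitrile in the conductor-like model lowers the barrier in 31 of them, leaves it about the same in 35 and raises it in 34; this step is among the 35 with about the same barrier; in SMD acetonitrile leaves this step's barrier about the same.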